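I start with what is drawn. The first molecule is `F[C:4]([CH:2]=[CH2:1])=[CH2:7]`. I see a diene of four carbons, C1, C2, C4 and C7. The fluorine sits on C4, an inner carbon next to the end carbon C7. C1 and C7 are both methylene ends. The second molecule is `C/[N:8]=[CH:6]/C1OCCO1`. I see an imine, with C6 double-bonded to N8. A methyl group sits on N8. A dioxolane ring hangs on C6 through its acetal carbon.

Now the fork. Each end of the diene must bond to one end of the imine. Two new bonds form and a ring of six atoms closes. One way of drawing it is `F[C:4]([CH:2]=[CH2:1])=[CH2:7].C/[N:8]=[CH:6]/C1OCCO1>>C[N:8]1[CH2:7][C:4](F)=[CH:2][CH2:1][C@@H:6]1C1OCCO1`. Here C1-C6 forms and C7-N8 forms. These are the para paths. The other pairing forms C7-C6 and C1-N8. These are the meta paths. Each pairing comes as endo and as exo. Within a pairing, the products with opposite configurations at C6 are mirror images, and each path gives both. I have four paths: endo para, exo para, exo meta and endo meta. In all of them C1-C2, C4-C7 and C6-N8 drop to single bonds and C2-C4 gains double-bond character.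

What should the structures lead one to expect? The forecaster reasoned that fluorine would push lone-pair density into C4-C7. It reasoned that this would make C7 the more nucleophilic end of the diene. It thought that C6 would be the electrophilic end of the imine and that N8 would contribute its lone pair. The forecaster expected that C7 on C6 with C1 on N8 would be the better match. It expected that the para pairing would be poorer because it would force the more nucleophilic end onto the nitrogen. The forecaster judged that the acetal would be the larger group beside the small methyl. It expected that exo would lie slightly below endo within each pairing. It expected that this gap would be smaller than the one between the pairings. The barriers would then rise from exo meta through endo meta and exo para to endo para.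

For the energies, unless the sentence names something else, read every energy as electronic energy at ωB97M-V/def2-TZVP on geometries from B3LYP-D3(BJ)/def2-SVP in the gas phase and every barrier as measured from the separated molecules.

The blind forecast that the barriers would rise in the order the exo meta path, the endo meta path, the exo para path and the endo para path does not hold: in rising order of the barrier in electronic energy above the separated molecules at ωB97M-V/def2-TZVP//B3LYP-D3(BJ)/def2-SVP in the gas phase: the exo meta path, 21.0 kcal/mol; the exo para path, 23.1 kcal/mol; the endo meta path, 25.0 kcal/mol; the endo para path, 27.8 kcal/mol.

The exo meta path is favoured over the exo para path, of the paths computed. For that pair, the barrier in electronic energy above the separated molecules at ωB97M-V/def2-TZVP//B3LYP-D3(BJ)/def2-SVP in the gas phase of the exo meta path lies 2.1 kcal/mol below that of the exo para path. Within the meta pair, the barrier in electronic energy above the separated molecules at ωB97M-V/def2-TZVP//B3LYP-D3(BJ)/def2-SVP in the gas phase of the exo meta path lies 4.0 kcal/mol below that of the endo meta path. Across the series I get a range of 6.8 kcal/mol between the lowest and the highest value of the barrier in electronic energy above the separated molecules at ωB97M-V/def2-TZVP//B3LYP-D3(BJ)/def2-SVP in the gas phase in the series.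

Now the products. The exo meta ring closes with a reaction energy of -35.8 kcal/mol in electronic energy between the separate, relaxed molecules of the two sides at ωB97M-V/def2-TZVP//B3LYP-D3(BJ)/def2-SVP in the gas phase on the exo meta path. The exo para ring closes with a reaction energy of -34.8 kcal/mol in electronic energy between the separate, relaxed molecules of the two sides at ωB97M-V/def2-TZVP//B3LYP-D3(BJ)/def2-SVP in the gas phase on the exo para path.

Next I go to the transition states. By bond order is meant the Wiberg bond order in the IAO basis, by charge the IAO charge, at B3LYP-D3(BJ)/def2-SVP. In each one the reacting atoms form a ring of six atoms. The transition state is early in all four paths. I look at the two new bonds on the exo meta path: C7-C6 stands at 33% of its change in bond order at the transition state of the exo meta path, and C1-N8 stands at 43% of its change in bond order. Then the exo para path: C1-C6 stands at 35% of its change in bond order at the transition state of the exo para path, and C7-N8 stands at 42% of its change in bond order. Then the endo meta path: C7-C6 stands at 41% of its change in bond order at the transition state of the endo meta path, and C1-N8 stands at 37% of its change in bond order. And the endo para path: C1-C6 stands at 42% of its change in bond order at the transition state of the endo para path, and C7-N8 stands at 37% of its change in bond order.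

What about the imine nitrogen? In rising order of the charge on N8 at the transition state: the endo meta path, -0.30 e, and the endo para path, -0.29 e, about the same; the exo meta path, -0.25 e, and the exo para path, -0.25 e, about the same.

Does the charge on N8 go along with the barrier here?

Among the four paths, in every pair that differs in both, the lower barrier in electronic energy above the separated molecules at ωB97M-V/def2-TZVP//B3LYP-D3(BJ)/def2-SVP in the gas phase goes with the less negative charge on N8 at the transition state; in two further pairs the barrier differs though that charge does not.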